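`CO[C-:3]([CH:5]=[CH2:4])[N+:9]#[C:1]C>>CO[C:3]1=[CH:5][CH2:4][C:1](C)=[N:9]1`

`C[C:1]#[N+:9][C-:3](C1OCCO1)[CH:5]=[CH2:4]>>C[C:1]1=[N:9][C:3](C2OCCO2)=[CH:5][CH2:4]1`

Taken from left to right as drawn, each of the two reactions is a 1,5-electrocyclisation of a C-vinyl nitrile ylide.

The single change between the two structures is the group on C3: the methoxy member carries a methoxy group there, bound through its oxygen atom, and the 1,3-dioxolan-2-yl member carries a 1,3-dioxolan-2-yl group, bound through the ring carbon between its two oxygen atoms. On the left-hand side of each reaction stands an open chain. C3 bears the negative formal charge and a vinyl group, attached through C5 and ending in the methylene carbon C4; C3 is also bonded to N9, which bears the positive formal charge and is triple-bonded to C1, the carbon with the methyl group. The right-hand side of each reaction is an uncharged five-membered ring. Its new bond is C1-C4, which closes the ring, and no bond is gone. C3-C5 rises to a double bond, C5-C4 drops to a single bond, and the triple bond between N9 and C1 is a double bond on the right-hand side. On both sides the changed group sits on C3, an atom of C3-C5. C3 is no end of the new bond: C5 stands between C3 and C4, and N9 stands between C3 and C1.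

What is compared throughout is the electronic reaction energy in the gas phase; lower means more negative or less positive, and a lower member is named only where the two differ by more than 1.0 kcal/mol; for both members the reaction energy is taken between the reactant and the product, each at its lowest located minimum, right-hand side less left-hand side; at neither level is a structure relaxed again: reactants and products stand as optimised at B3LYP-D3(BJ)/def2-SVP.

At B3LYP/def2-SVP the reaction energy of the methoxy member is -44.9 kcal/mol and that of the 1,3-dioxolan-2-yl member -41.4 kcal/mol; the two differ by 3.5 kcal/mol, with the methoxy member the lower.

At B3LYP-D3(BJ)/def2-SVP, -45.8 kcal/mol is computed as the reaction energy of the methoxy member, -41.7 kcal/mol as that of the 1,3-dioxolan-2-yl member; the difference comes to 4.1 kcal/mol, and the lower value belongs to the methoxy member.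

The 1,3-dioxolan-2-yl member's reaction energy less the methoxy member's equals the energy of an exchange on paper, in which the 1,3-dioxolan-2-yl member's reaction runs forwards and the methoxy member's backwards.

On going from B3LYP/def2-SVP to B3LYP-D3(BJ)/def2-SVP the reaction energy of the methoxy member shifts by -0.9 kcal/mol, the one of the 1,3-dioxolan-2-yl member by -0.3 kcal/mol; the difference reads +3.5 kcal/mol at B3LYP/def2-SVP and +4.1 kcal/mol at B3LYP-D3(BJ)/def2-SVP and so changes by 0.6 kcal/mol.

For 121 counted pairs from 108 reactions of the class, 0.5 kcal/mol is the median size of a difference's change, 0.9 kcal/mol that of a reaction energy's shift; in eight pairs out of ten the change is 0.9 kcal/mol or less; a lower member can be named at B3LYP/def2-SVP in 87 pairs: at B3LYP-D3(BJ)/def2-SVP the same member is lower in 78, the other in none, and the call is too close in 9; the pairs counted for the class include this pair.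

In the case of one more pair from this class, the difference at B3LYP/def2-SVP is kept as the estimate at B3LYP-D3(BJ)/def2-SVP, with 0.9 kcal/mol either way covering eight cases out of ten; in 78 of the 87 ranked pairs the lower member stays the same; single reaction energies are shifted more, but less than twice as much: 0.9 kcal/mol against 0.5 kcal/mol in the median; what is measured is the change of level, not the error of either level.

Held against that rule, this pair's difference changes by 0.6 kcal/mol, within the rule's 0.9 kcal/mol; the methoxy member stays the lower member, at B3LYP/def2-SVP and at B3LYP-D3(BJ)/def2-SVP.

How often such an estimate holds was counted on some computed cases of the class; for further cases it may hold less often.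

With the geometries unchanged, a better level, ωB97M-V/def2-TZVP, gives reaction energies of -54.4 kcal/mol for the methoxy member and -51.3 kcal/mol for the 1,3-dioxolan-2-yl member.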